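`CC1([C@]2(CC[C@@H]1C/C2=N\CC[N:6](CC)CC)C)C.C[CH2:8][Br:7]`

Take the two reacting atoms. N6 carries two ethyl groups and a two-carbon chain, and that chain ends at an imine nitrogen on a bridged bicyclic skeleton. C8 is a methylene carbon bearing a methyl group and the bromine Br7. The reaction as drawn is `CC1([C@]2(CC[C@@H]1C/C2=N\CC[N:6](CC)CC)C)C.C[CH2:8][Br:7]>>CC[N+:6]([CH2:8]C)(CC)CC/N=C1/[C@@]2(CC[C@@H](C2(C)C)C1)C.[Br-:7]`. The change drawn is an SN2 attack on an alkyl halide by a tertiary amine. Between the two sides, N6-C8 forms and C8-Br7 breaks. In the product N6 bears a positive charge and bromide stands alone as an ion.

How high is the barrier for this step? Is that one number, or does it depend on the kind of energy quoted and on where the count begins?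

To keep the numbers straight, barriers count from the isolated molecules, in gas-phase electronic energy, except where stated. The neural network potential OrbMol v2 provided the geometries and energies. The step has a barrier of 22.7 kcal/mol above the isolated molecules, in electronic energy. The path started from one initial conformer.

Free energy is the next kind to look at. The low modes are treated after Grimme: each vibration's entropy is placed between that of a harmonic oscillator and that of a free rotor, the softer the vibration the closer to the rotor, while zero-point energy and enthalpy stay harmonic. The barrier measured from the separate molecules grows by 14.4 kcal/mol once free energy (298 K, 1 atm, low modes after Grimme) takes the place of electronic energy. The step then carries a barrier of 37.1 kcal/mol above the isolated molecules, in free energy.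

What about the substrate and the bromoethane taken as one pair? Here this step has a barrier of 27.1 kcal/mol above the two partners' complex, in electronic energy. Put as a gap, counting from the complex of the two partners instead of the isolated molecules puts 4.4 kcal/mol on the electronic barrier. In free energy the same pair gives a barrier of 29.6 kcal/mol above the two partners' complex, in free energy. The potential imitates ωB97M-V with def2-TZVPD.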